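As drawn, the two ketenes differ at the carbon that carries no oxygen. In `[CH2:3]=[C:6]=O` that carbon is the methylene end C3, with two hydrogens on it, and its double bond runs to the carbonyl carbon C6. In `C[C:4](=[C:7]=O)C(C)C` the corresponding carbon is C4, which bears a methyl group and an isopropyl group, and its double bond runs to the carbonyl carbon C7. The product `CC(C)[C:4]1(C)[C:6](=O)[CH2:3][C:7]1=O` contains a ring of four carbons in which C6 and C7, both carbonyl carbons, are joined through C3 on one path and through C4 on the other. The methyl and isopropyl groups stay on C4.

The step drawn here, read from left to right, is a [2+2] cycloaddition of two ketenes to a cyclobutane-1,3-dione. Two bonds form. C3-C7 joins the methylene end to the carbonyl carbon of the partner, and C6-C4 joins the other carbonyl carbon to the carbon bearing the two alkyl groups. C3-C6 drops to a single bond, and C4-C7 drops to a single bond.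

The saddle point of this step and the minima on both sides were optimised at B3LYP-D3(BJ)/def2-SVP, and each further level discussed below is a single point on those structures. Two questions are open. How high is the barrier at the level of the optimisation, and how far below the separated molecules does the product lie? How far do these numbers differ from one level to another? The discussion concerns this one saddle point and nothing beyond it.

Unless something else is named, an energy here is an electronic energy at B3LYP-D3(BJ)/def2-SVP in the gas phase, and a barrier is counted from the separated molecules. The calculation gives a barrier in electronic energy above the separated molecules at B3LYP-D3(BJ)/def2-SVP in the gas phase that comes to 18.8 kcal/mol. Between the two sides of the step it finds a reaction energy in electronic energy between the separate, relaxed molecules of the two sides at B3LYP-D3(BJ)/def2-SVP in the gas phase that comes to -29.5 kcal/mol.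

What do the single points return? Take first the two that share a functional and differ in basis set. For the climb to the saddle point, the first of these yields a barrier in electronic energy above the separated molecules at M06-2X/6-31G(d)//B3LYP-D3(BJ)/def2-SVP in the gas phase that comes to 21.1 kcal/mol. The two sides of the step are then separated by a reaction energy in electronic energy between the separate, relaxed molecules of the two sides at M06-2X/6-31G(d)//B3LYP-D3(BJ)/def2-SVP in the gas phase that comes to -33.2 kcal/mol. In electronic energy in the gas phase, the change from B3LYP-D3(BJ)/def2-SVP to M06-2X/6-31G(d)//B3LYP-D3(BJ)/def2-SVP raises the barrier, counted from the separated molecules, by 2.2 kcal/mol.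

The basis set is now exchanged. The climb now stands as a barrier in electronic energy above the separated molecules at M06-2X/6-311+G(d,p)//B3LYP-D3(BJ)/def2-SVP in the gas phase that comes to 22.5 kcal/mol. For the overall step the single points return a reaction energy in electronic energy between the separate, relaxed molecules of the two sides at M06-2X/6-311+G(d,p)//B3LYP-D3(BJ)/def2-SVP in the gas phase that comes to -27.7 kcal/mol. In electronic energy in the gas phase, the change from B3LYP-D3(BJ)/def2-SVP to M06-2X/6-311+G(d,p)//B3LYP-D3(BJ)/def2-SVP raises the barrier, counted from the separated molecules, by 3.7 kcal/mol.

Two further single points remain, each with a functional of its own. The saddle point is assigned a barrier in electronic energy above the separated molecules at PBE0-D3(BJ)/def2-TZVP//B3LYP-D3(BJ)/def2-SVP in the gas phase that comes to 17.2 kcal/mol. The product side carries a reaction energy in electronic energy between the separate, relaxed molecules of the two sides at PBE0-D3(BJ)/def2-TZVP//B3LYP-D3(BJ)/def2-SVP in the gas phase that comes to -30.6 kcal/mol. In electronic energy in the gas phase, the change from B3LYP-D3(BJ)/def2-SVP to PBE0-D3(BJ)/def2-TZVP//B3LYP-D3(BJ)/def2-SVP lowers the barrier, counted from the separated molecules, by 1.7 kcal/mol.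

One single point is left. It comes out with a barrier in electronic energy above the separated molecules at ωB97X-D/def2-TZVP//B3LYP-D3(BJ)/def2-SVP in the gas phase that comes to 23.4 kcal/mol. For the step as a whole the computed value is a reaction energy in electronic energy between the separate, relaxed molecules of the two sides at ωB97X-D/def2-TZVP//B3LYP-D3(BJ)/def2-SVP in the gas phase that comes to -28.2 kcal/mol. In electronic energy in the gas phase, the change from B3LYP-D3(BJ)/def2-SVP to ωB97X-D/def2-TZVP//B3LYP-D3(BJ)/def2-SVP raises the barrier, counted from the separated molecules, by 4.5 kcal/mol.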